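I read the drawing first. `Fc1cc(F)cc([C:8]#[N+:6][CH2-:1])c1.c1coc([C:4]#[N:3])n1>>Fc1cc(F)cc([C:8]2=[N:6][CH2:1][N:3]=[C:4]2c2ncco2)c1`. C8 carries a phenyl ring with two fluorines and is bonded to N6, which bears a formal plus charge. C1 is a methylene end with a formal minus charge. C4 carries a five-membered ring with oxygen and nitrogen in it, and N3 is the terminal nitrogen of the cyano group.

The step drawn here, read from left to right, is a 1,3-dipolar cycloaddition of a nitrile ylide to a cyano group. Partner A is `[CH2-:1][N+:6]#[C:8]c1cc(F)cc(F)c1`, which bears C1, N6 and C8, and partner B is `[N:3]#[C:4]c1ncco1`, which bears N3 and C4.

Two bonds form: C8-C4 and C1-N3. No drawn bond breaks. C4-N3 and C8-N6 are drawn triple on the left and double on the right. The product holds a new five-membered ring. That gives me my questions. How long are the new bonds at the saddle point? How far has each come? Which partner gives electrons? What does it cost to bend each partner into shape? How high is the barrier, and where does the step end?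

I start with the geometry. The saddle point has lengths of 2.23 Å for C8-C4 and 2.40 Å for C1-N3 at the transition state. Now I need bond orders, and here by bond order is meant the Wiberg bond order in the IAO basis, by charge the IAO charge, at B3LYP-D3(BJ)/def2-SVP. The bond order of C8-C4 at the transition state, 0.27, and that of C1-N3, 0.22, are about the same. C8-C4 has covered 26% of the way to its product bond order at the transition state, and C1-N3 has covered 21% of the way to its product bond order. On average the two forming bonds stand at 23% of their change in bond order. The existing bonds stand at a C4-N3 bond order of 2.57 and a C1-N6 bond order of 1.53. Along the path the bonds change in one stage, and the saddle point is early.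

Next, the electrons. Partner A has given up 0.21 e of charge at the transition state, and partner B has taken up 0.21 e of charge at the transition state. And the frontier orbitals? The gap from the HOMO of partner B to the LUMO of partner A at B3LYP-D3(BJ)/def2-SVP, 5.8 eV, is larger than the gap from the HOMO of partner A to the LUMO of partner B at B3LYP-D3(BJ)/def2-SVP, 3.8 eV.

I turn to energies now. The level is ωB97M-V/def2-TZVP//B3LYP-D3(BJ)/def2-SVP in the gas phase, the energies are given in free energy (low modes after Grimme, 1 M) and a barrier is counted from the separated molecules, unless something else is named. What does the bending cost? The electronic distortion energy of partner A at B3LYP-D3(BJ)/def2-SVP in the gas phase, 12.0 kcal/mol, is larger than that of partner B, 7.7 kcal/mol. Against that stands an electronic interaction energy of -18.4 kcal/mol between the two distorted partners at the transition state at B3LYP-D3(BJ)/def2-SVP in the gas phase.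

How high is the climb? The calculation gives a 16.6 kcal/mol barrier in free energy (low modes after Grimme, 1 M) above the separated molecules at ωB97M-V/def2-TZVP//B3LYP-D3(BJ)/def2-SVP in the gas phase.

Where does the step end? It closes with a -50.5 kcal/mol reaction energy in free energy (low modes after Grimme, 1 M) between the separate, relaxed molecules of the two sides at ωB97M-V/def2-TZVP//B3LYP-D3(BJ)/def2-SVP in the gas phase.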